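Start at the reactant end of the path, with two separate molecules and every bond as drawn. The step to follow is `C1C[N+:8]([O-:2])=[CH:6]C1.c1coc([C:9]#[CH:1])n1>>c1coc([C:9]2=[CH:1][C@H:6]3CCC[N:8]3[O:2]2)n1`.

The partner on the left is `C1C[N+:8]([O-:2])=[CH:6]C1`: a ring of five atoms, four carbons and N8. N8 bears a formal positive charge, carries O2 with a formal negative charge, and is joined to C6 by a double bond. C6 bears one hydrogen. The partner on the right is `c1coc([C:9]#[CH:1])n1`. C1 bears a hydrogen and a triple bond to C9, and C9 stands on a ring of five atoms that holds one oxygen and one nitrogen, at the ring carbon between those two.

Setting the two sides of the drawing against each other gives the bonds in play. C6-C1 forms and O2-C9 forms. C6-N8 drops to a single bond. C1-C9 is drawn triple on the left and double on the right. In the product `c1coc([C:9]2=[CH:1][C@H:6]3CCC[N:8]3[O:2]2)n1`, the atoms O2, N8, C6, C1 and C9 stand in one new ring. The step drawn here, read from left to right, is a 1,3-dipolar cycloaddition of a nitrone to an alkyne.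

Energies and bond orders come next, and each needs its convention. Barriers are counted from the complex of the two partners; unless something else is named they are given in electronic energy, in the gas phase, at B3LYP-D3(BJ)/def2-SVP. By bond order is meant the Wiberg bond order in the IAO basis. Take the pairs C6 and C1, O2 and C9: how far apart are they near the reactant end? At 2% of the stretch of the path in which the bonds change the electronic energy at B3LYP-D3(BJ)/def2-SVP in the gas phase is 7.9 kcal/mol above the complex of the two partners, with C6-C1 at 2.59 Å (bond order 0.07), O2-C9 at 2.63 Å (0.05).

Where does the transition state lie? The transition state lies at 36% of the stretch of the path in which the bonds change. And judged by the bonds themselves? Judged by how far the bond changes have come at the transition state, 31% on average (under 40% early, over 60% late), the transition state is early; the per cent of the stretch says where it lies on the way, which is another measure.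

How high does that saddle point stand? The saddle point carries a barrier in electronic energy above the complex of the two partners at B3LYP-D3(BJ)/def2-SVP in the gas phase that comes to 15.4 kcal/mol. Beside it stands a barrier in electronic energy above the complex of the two partners at ωB97M-V/def2-TZVP//B3LYP-D3(BJ)/def2-SVP in the gas phase that comes to 18.7 kcal/mol.

Do the two new bonds change together, or one after the other? Along the path O2-C9 lags behind C6-C1. Which of them has come further at the transition state? C6-C1 is further along than O2-C9 at the transition state. And at what place on the way is each one half changed? C6-C1 is half changed at 42% of the stretch of the path in which the bonds change, and O2-C9 is half changed at 65% of that stretch. The path runs in one stage.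

Look now at C6 and C1, and at O2 and C9, beyond the saddle point: how far apart are they there? At 49% of the stretch of the path in which the bonds change the electronic energy at B3LYP-D3(BJ)/def2-SVP in the gas phase is 12.4 kcal/mol above the complex of the two partners, with C6-C1 at 1.85 Å (bond order 0.65), O2-C9 at 2.19 Å (0.35).

The point at 49% of that stretch is not the path's end: its energy stands 54.4 kcal/mol above the minimum at the product end of the path. The calculation finds a reaction energy of -42.0 kcal/mol in electronic energy between the minima at the two ends of the path at B3LYP-D3(BJ)/def2-SVP in the gas phase.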